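The forecaster could see the structures, the bonds that change, the level and the medium. It could see no number of the calculation. I start where it started, with the drawing, and I take one thing at a time.

I write the step out: `C[C:4]#[N+:1][CH2-:2].c1ccc([C:3]#[CH:5])nc1>>C[C:4]1=[N:1][CH2:2][CH:5]=[C:3]1c1ccccn1`.

As drawn, from left to right, this step is a 1,3-dipolar cycloaddition of a nitrile ylide to an alkyne.

Partner A is `[CH2-:2][N+:1]#[C:4]C`, which bears N1, C2 and C4, and partner B is `[CH:5]#[C:3]c1ccccn1`, which bears C3 and C5.

I read the atoms before anything else. C2 is a methylene carbon with a formal negative charge. It is bonded to N1, which bears the formal positive charge. N1 is triple-bonded to C4, and C4 carries a methyl group. On the alkyne, C3 carries the pyridyl ring. C5 is the terminal carbon with its hydrogen. Two bonds form: C4-C3 and C2-C5. C3-C5 and N1-C4 are each drawn triple on the left and double on the right. The product is a five-membered ring. That much is plain from the drawing, and I can commit to it.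

Now the reasoning of the forecaster, which I retell before I look at anything computed. The forecaster reasoned that C2 should be the nucleophilic end of the dipole, probably mistakenly, since in a simple nitrile ylide that end is usually the nitrile carbon, here C4. From that premise it reasoned that C2 should reach for C5 because the pyridyl ring on C3 should spread charge placed on C3. The forecaster expected the methyl group on C4 and the ring on C3 to hamper C4-C3. It expected C2-C5 to be the shorter bond at the saddle point and C4-C3 the longer one. The forecaster reasoned that a high-lying, polarisable dipole should need a low barrier. It expected a strongly exothermic closure to place the saddle point early. The forecaster pictured both forming bonds as still long there.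

I put that down and turn to the calculation. Here the level is M06-2X/def2-TZVP//B3LYP-D3(BJ)/def2-SVP in the gas phase, energies are told in electronic energy and a barrier is measured from the separated molecules, save where something else is named.

How high is the climb? The calculation gives a barrier that comes to 5.0 kcal/mol in electronic energy above the separated molecules at M06-2X/def2-TZVP//B3LYP-D3(BJ)/def2-SVP in the gas phase. The blind forecast of 9.0 kcal/mol for the barrier in electronic energy above the separated molecules at M06-2X/def2-TZVP//B3LYP-D3(BJ)/def2-SVP in the gas phase lies 4.0 kcal/mol over the calculated value.

Next, the whole step from end to end. For that span the computed value is a -94.5 kcal/mol reaction energy in electronic energy between the separate, relaxed molecules of the two sides at M06-2X/def2-TZVP//B3LYP-D3(BJ)/def2-SVP in the gas phase.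

Does the path stop anywhere on the way? The path runs in one stage.

So there is one saddle point to look at, and I go to its geometry, one bond at a time. The optimised structure has C4-C3 at 2.49 Å at the transition state. The forecast of 2.70 Å for C4-C3 is 0.21 Å longer than the calculated value.

I move to the other side of the ring. There the structure has C2-C5 at 2.54 Å. The forecast of 2.20 Å for C2-C5 is 0.34 Å shorter than the calculated value.

I set the two side by side. C4-C3 at the transition state, 2.49 Å, is shorter than C2-C5, 2.54 Å. For scale, I also want the finished ring, which has C4-C3 at 1.50 Å at the product end of the path and C2-C5 at 1.50 Å.

Which orbitals face each other across that space? Partner A has the HOMO of partner A at -5.3 eV at B3LYP-D3(BJ)/def2-SVP and the LUMO of partner A at -0.1 eV at B3LYP-D3(BJ)/def2-SVP. Partner B has the HOMO of partner B at -6.9 eV at B3LYP-D3(BJ)/def2-SVP and the LUMO of partner B at -1.5 eV at B3LYP-D3(BJ)/def2-SVP. The gap from the HOMO of partner A to the LUMO of partner B at B3LYP-D3(BJ)/def2-SVP, 3.9 eV, is smaller than the gap from the HOMO of partner B to the LUMO of partner A at B3LYP-D3(BJ)/def2-SVP, 6.7 eV.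

Distances and orbitals are two gauges, and I want a third, so I fix its terms. Bond orders are Wiberg bond orders in the IAO basis and charges are IAO charges, at B3LYP-D3(BJ)/def2-SVP.

Where does the charge go? Partner A has given up 0.15 e of charge at the transition state, and partner B has taken up 0.15 e of charge at the transition state.

I check it atom by atom, each one at both points. The dipole carbon bonded to the methyl group has -0.05 e on C4 at the reactant end of the path and 0.08 e on C4 at the transition state. The methylene end has -0.31 e on C2 at the reactant end of the path and -0.28 e on C2 at the transition state. On the alkyne, the ring-bearing carbon has -0.02 e on C3 at the reactant end of the path and -0.06 e on C3 at the transition state. Its terminal neighbour has -0.20 e on C5 at the reactant end of the path and -0.23 e on C5 at the transition state.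

One question remains: where does the saddle point sit between the two ends? I begin with the bonds being made, which show a bond order of 0.16 for C4-C3 and a bond order of 0.20 for C2-C5. The bond order of C4-C3 at the transition state, 0.16, and that of C2-C5, 0.20, are about the same. Beside them stand a bond order of 2.62 for C3-C5 at the transition state and a bond order of 1.44 for C2-N1. C4-C3 stands at 15% of its change in bond order, and C2-C5 stands at 19% of its change in bond order. The two forming bonds have made 17% of their change in bond order on average. The blind forecast that the transition state would be early holds: this is an early transition state.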